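`N#CC[N:3]=[N+:9]=[N-:7].CC/[CH:5]=[CH:6]\C`

A methylene group bearing a cyano group sits on N3, the azide nitrogen bonded to carbon, and the alkene carbons hold an ethyl group on C5 and a methyl group on C6, the two drawn cis across the double bond: `N#CC[N:3]=[N+:9]=[N-:7].CC/[CH:5]=[CH:6]\C>>CC[C@H:5]1[N:7]=[N:9][N:3](CC#N)[C@H:6]1C`. The step drawn here, read from left to right, is a 1,3-dipolar cycloaddition of an azide to an alkene.

The left side holds two molecules. One is the azide, a chain of three nitrogens, N3, N9 and N7, drawn with a positive formal charge on the central N9 and a negative formal charge on the terminal N7. The other is a cis alkene of five carbons whose double bond joins C5 and C6. The right side holds one molecule, a triazoline, whose ring of five atoms runs C5, N7, N9, N3, C6. Two bonds are new on this side: N3-C6 forms at the substituted end of the azide, and N7-C5 forms at its terminal end. The N3-N9 bond drops to a single bond, and C6-C5 drops to a single bond. Both formal charges are gone from the drawing, and N7 and N9 share the ring's one double bond. C5 and C6 are drawn as stereocentres, each with one hydrogen, and their ethyl and methyl groups stand cis on the ring.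

Everything here is at B3LYP-D3(BJ)/def2-SVP in the gas phase, the geometries and harmonic frequencies too; both reaction energies are taken between the separate, relaxed molecules of the two sides, the reactant side's energy being taken off the product side's; in this class two molecules become one. A correction of +4.4 kcal/mol leads from this step's reaction energy of -32.6 kcal/mol in electronic energy to -28.2 kcal/mol with zero-point energy. Joining two molecules into one turns part of their free motion into vibrations; each vibration holds zero-point energy even at absolute zero, and the product side carries more of that energy. Class aside, over 22,029 computed steps in which two molecules become one, none larger than 28 non-hydrogen atoms, around a median of +4.5 kcal/mol, four in five of the corrections lie from +3.4 kcal/mol to +5.6 kcal/mol; for a step whose class is not counted, that gives: electronic reaction energy plus 4.5 kcal/mol, margin 1.1 kcal/mol. That count is mostly of cycloadditions, though, and a whole class of any kind can lie outside its margin. Counting this class alone, 636 steps give a median correction of +4.0 kcal/mol, four in five between +3.6 kcal/mol and +4.5 kcal/mol; this step's own correction lies inside that range. With the class known, add 4.0 kcal/mol to a further step's electronic reaction energy to get the one with zero-point energy, with a margin of 0.5 kcal/mol (how far that range reaches from its median); a margin here is on the correction alone, not on the reaction energy's own accuracy. Worked on this step, the rule by the count of molecules gives -28.1 kcal/mol; computed: -28.2 kcal/mol; 0.1 kcal/mol apart, inside the count's margin of 1.1 kcal/mol. With the class known, -32.6 kcal/mol plus 4.0 kcal/mol comes to -28.6 kcal/mol, which leaves 0.4 kcal/mol to the computed -28.2 kcal/mol, inside the class's margin of 0.5 kcal/mol; here the coarser rule comes nearer.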